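`C1COC([C:6](C2OCCO2)=[O+:2][O-:3])O1.[OH2:8]`

Three bonds have to be made or broken, C6-O8, O3-H8 and O8-H8, and the reaction as drawn carries them: `C1COC([C:6](C2OCCO2)=[O+:2][O-:3])O1.[OH2:8]>>C1COC([C:6](C2OCCO2)([O:2][OH:3])[OH:8])O1`. The step drawn here, read from left to right, is an addition of the O-H bond of a single water or alcohol molecule across a carbonyl oxide, computed in the gas phase. On the left stand two molecules. The first is a carbonyl oxide: C6 is double-bonded to O2, which carries a formal plus charge, and O2 is bonded to O3, which carries a formal minus charge. C6 also carries two five-membered rings, each made of three carbons and two oxygens and attached through the ring carbon that stands between its two oxygens. The second molecule is water, with O8 bearing H8 and a second hydrogen. On the right stands one neutral molecule. The new C6-O8 bond joins the water oxygen to the carbon of the carbonyl oxide. The O8-H8 bond is lost, and H8 passes to O3, where the new O3-H8 bond completes a hydroperoxy group. C6-O2 drops to a single bond, and both formal charges are gone. In the product C6 has four single bonds, to the two ring carbons, O2 and O8, and O8 belongs to a hydroxy group. Reaction energies are differences between the separate, relaxed molecules of the two sides; electronic energies in the gas phase are used throughout; both levels are run on one set of geometries, from B3LYP-D3(BJ)/def2-SVP. At B3LYP/def2-SVP this step's reaction energy is -52.6 kcal/mol; at B3LYP-D3(BJ)/def2-SVP it is -56.8 kcal/mol: a shift of -4.2 kcal/mol. For this class (95 counted steps), the shift has its median at -4.5 kcal/mol; -6.9 kcal/mol to -2.8 kcal/mol holds eight of ten; this step is among those counted and lies inside that span. For a further step of this class, the reaction energy at B3LYP-D3(BJ)/def2-SVP is estimated as the one at B3LYP/def2-SVP less 4.5 kcal/mol, give or take 2.4 kcal/mol, as far as that span reaches from the median; the margin tells how well the one level can stand in for the other in this class, not how accurate either is. On this step: -52.6 kcal/mol less 4.5 kcal/mol gives -57.1 kcal/mol; the calculation at B3LYP-D3(BJ)/def2-SVP has -56.8 kcal/mol, 0.3 kcal/mol away, inside the margin.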